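How far along its path does the saddle point lie when this bicyclic compound gives up carbon dioxide, `C[Si](C)(C)[C:2]1=[CH:7][C@@H:1]2[O:3][C:5](=O)[C@H:9]1[CH:6]=[CH:8]2>>C[Si](C)(C)[c:2]1[cH:7][cH:1][cH:8][cH:6][cH:9]1.O=[C:5]=[O:3]`?

Let us start with the bonds. Two have to break, C9-C5 and C1-O3. As drawn, from left to right, this step is a retro-Diels-Alder loss of carbon dioxide from the bicyclic adduct of a 2-pyrone and an alkyne.

Now read the reactant, `C[Si](C)(C)[C:2]1=[CH:7][C@@H:1]2[O:3][C:5](=O)[C@H:9]1[CH:6]=[CH:8]2`, atom by atom. C1 and C9 are the two bridgeheads, and each carries one hydrogen. Three bridges of two atoms run between them. One is C7 and C2, joined by a double bond. Another is C6 and C8, also joined by a double bond. The third is O3 and C5, where C5 is a carbonyl carbon with its own doubly bonded oxygen outside the bridge. So C1 holds the ring oxygen O3, and C9 holds the carbonyl carbon C5.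

What sits on or next to the reacting atoms? The trimethylsilyl group stands on C2, and C2 is bonded directly to C9, the bridgehead end of C9-C5. On its other side C2 is bonded to C7, which carries one hydrogen and is bonded to C1, the carbon end of C1-O3. C6 and C8 carry one hydrogen each. The silyl group is thus the one substituent on the six ring carbons, and every other ring carbon has a hydrogen.

No bond forms as drawn between atoms that were apart. The molecule of carbon dioxide, `O=[C:5]=[O:3]`, holds C5 and O3, and O3-C5 rises to a double bond. The six carbons C1, C7, C2, C9, C6 and C8 already make up a six-membered ring in the reactant. In the product that ring is the benzene ring of trimethylsilylbenzene, `C[Si](C)(C)[c:2]1[cH:7][cH:1][cH:8][cH:6][cH:9]1`, with the silyl group still on C2. C9-C2, C9-C6, C7-C1 and C1-C8 are single bonds in the reactant, and each gains double-bond character. C2-C7 and C6-C8 are the drawn double bonds of the reactant, and in the product they belong to the benzene ring.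

With the breaking bonds named, the question is where the saddle point stands on the path from the bridged reactant to the two products.

How far a bond has come means the share that it has made of its change in Wiberg bond order between the path's two ends; energies are electronic, at B3LYP-D3(BJ)/def2-SVP, in the gas phase, counted from the minimum at the reactant end of the path. This step's barrier is 13.9 kcal/mol and its reaction energy -50.7 kcal/mol. The saddle point has C9-C5 at 1.73 Å (bond order 0.67) and C1-O3 at 1.94 Å (bond order 0.44). The 372 steps of its class, computed alike, have a median of 39% for how far the two breaking bonds have come at the saddle point, and eight of ten lie between 36% and 41%; here it is 38% on the mean: this step lies inside that span. Halved at the median of their reaction energies, -53.4 kcal/mol, these steps show a median of 39% at the saddle points of the more downhill half and of 39% in the other half: within a point of each other: in this class the two halves do not part; this step is of the less downhill half. Beside two other classes computed alike, from the most downhill on, each with its median reaction energy and the median of how far the bonds have come at its saddle points: this step's class, 372 steps: -53.4 kcal/mol, 39%; a 1,3-dipolar cycloaddition of a sulfine (a thiocarbonyl oxide) to an alkene, 511 steps: -32.1 kcal/mol, 37%; a 1,5-shift of a silyl group between the two oxygens of a silyl enol ether of a 1,3-dicarbonyl compound, 49 steps: +0.7 kcal/mol, 50%. In 0 of every 100 steps of this step's class the bond that stands in C9-C5's place is further along at the saddle point than the one in C1-O3's, in 83 the other way round; in 17 the two are level or no call can be made; in this step C1-O3 is the further along. A next step of this step's class has 3 points to allow for around the class's median: eight of ten or more of its steps keep within that. At the more reliable ωB97M-V/def2-TZVP the median reaction energy for the 1,3-dipolar cycloaddition of a sulfine to an alkene would be about -28 kcal/mol in place of -32.1 kcal/mol.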